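The reactant `CN(C[O:3][CH:2]=O)[CH:6]=[O:1]` carries two formyl groups. One sits directly on the nitrogen, which also bears a methyl group: its carbon is C6 and its carbonyl oxygen is O1. The other belongs to a formate ester: its carbon is C2, and it is held through O3 to a methylene group that is itself bonded to the same nitrogen.

What has to change to reach `CN1C[O:3][CH:6]1[O:1][CH:2]=O`? O3 lets go of the formyl carbon and attaches to the amide carbon: C2-O3 breaks and C6-O3 forms. The formyl group moves to the amide oxygen, where C2-O1 forms. C6-O1 drops to a single bond. The nitrogen, the methylene carbon, O3 and C6 then make up a four-membered ring in the product as drawn, with the formate group hanging from C6 through O1.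

Which atoms take part at the saddle point? They are C6, O1, C2 and O3, and at the transition state the reacting atoms form a ring of four atoms.

How high is the climb over such a saddle point, and where does the product end of the path lie? Before any number, the convention: energies are given in electronic energy at B3LYP-D3(BJ)/def2-SVP in the gas phase, unless something else is named, and a barrier is counted from the minimum at the reactant end of the path. The geometries were optimised at B3LYP-D3(BJ)/def2-SVP, and there the calculation finds a barrier of 75.7 kcal/mol in electronic energy above the minimum at the reactant end of the path at B3LYP-D3(BJ)/def2-SVP in the gas phase. Between the two ends of the path it returns a 35.7 kcal/mol reaction energy in electronic energy between the minima at the two ends of the path at B3LYP-D3(BJ)/def2-SVP in the gas phase.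

What does the dispersion term contribute to this number? Leaving the term out leads to a barrier of 76.8 kcal/mol in electronic energy above the minimum at the reactant end of the path at B3LYP/def2-SVP//B3LYP-D3(BJ)/def2-SVP in the gas phase. Set against the geometry's own level, at B3LYP-D3(BJ)/def2-SVP, in electronic energy, the D3(BJ) dispersion term lowers the barrier, counted from the minimum at the reactant end of the path, by 1.1 kcal/mol. The same single points yield a 36.2 kcal/mol reaction energy in electronic energy between the minima at the two ends of the path at B3LYP/def2-SVP//B3LYP-D3(BJ)/def2-SVP in the gas phase.

How much does the barrier move when the level is changed altogether? The next level in line has a barrier of 78.4 kcal/mol in electronic energy above the minimum at the reactant end of the path at M06-2X/def2-TZVP//B3LYP-D3(BJ)/def2-SVP in the gas phase. As a shift, going from B3LYP-D3(BJ)/def2-SVP to M06-2X/def2-TZVP//B3LYP-D3(BJ)/def2-SVP, in electronic energy in the gas phase, raises the barrier, counted from the minimum at the reactant end of the path, by 2.7 kcal/mol. For the two minima this level comes to a 32.2 kcal/mol reaction energy in electronic energy between the minima at the two ends of the path at M06-2X/def2-TZVP//B3LYP-D3(BJ)/def2-SVP in the gas phase.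

And the remaining level? Its single points on the same set of geometries put the product end at a 32.0 kcal/mol reaction energy in electronic energy between the minima at the two ends of the path at ωB97M-V/def2-TZVP//B3LYP-D3(BJ)/def2-SVP in the gas phase. For the saddle point they result in a barrier of 74.8 kcal/mol in electronic energy above the minimum at the reactant end of the path at ωB97M-V/def2-TZVP//B3LYP-D3(BJ)/def2-SVP in the gas phase. Counted against the starting level, going from B3LYP-D3(BJ)/def2-SVP to ωB97M-V/def2-TZVP//B3LYP-D3(BJ)/def2-SVP, in electronic energy in the gas phase, moves the barrier, counted from the minimum at the reactant end of the path, by 0.9 kcal/mol, which counts as about the same.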